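What happens when this alpha-oxoketene meets propyne, and how high is the barrier?

Begin by reading the groups at the reacting atoms straight off the drawing: `F[C:10]([CH:5]=[C:8]=[O:3])=[O:6].C[C:1]#[CH:7]>>C[c:1]1[c:8](=[O:3])[cH:5][c:10](F)[o:6][cH:7]1`. As drawn, from left to right, this step is a [4+2] cycloaddition of an alpha-oxoketene with an alkyne to a 4H-pyran-4-one.

The left-hand molecule is a short carbon chain. C10 is an acyl fluoride carbon: it carries the fluorine, a double bond to O6 and a single bond to C5. C5 bears one hydrogen and stands double-bonded to C8. C8 is the central carbon of the ketene group, with O3 double-bonded to it on its other side. The four atoms O6, C10, C5 and C8 make up an unbroken run, and the two ends of that run, O6 and C8, are the atoms that meet the alkyne. Propyne has two carbons in its triple bond: C1 carries the methyl group and C7 carries one hydrogen.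

Two bonds form. O6-C7 is a new bond, from the acyl oxygen to the hydrogen-bearing alkyne carbon. C8-C1 is the other new bond, from the ketene carbon to the methyl-bearing alkyne carbon. Within the run, O6-C10 drops to a single bond, C10-C5 rises to a double bond, and C5-C8 drops to a single bond. C7-C1, the triple bond of propyne, is drawn as a double bond in the product. No atom leaves either molecule.

The product is a six-membered ring of O6, C7, C1, C8, C5 and C10. In it, C10 bears the fluorine, C5 and C7 one hydrogen each, C1 the methyl group, and C8 the oxygen O3 outside the ring as a ketone.

B3LYP-D3(BJ)/def2-SVP for energies, geometries and harmonic frequencies alike, ideal gases at 298.15 K and 1 atm each; in this class two molecules meet at the saddle point, and barriers count from the separated molecules. The Gibbs free energy of activation is the electronic barrier plus the changes in zero-point energy and thermal enthalpy, plus the entropy term, which is minus the temperature times the change in entropy. This reaction's barrier: 17.5 kcal/mol in electronic energy, 29.5 kcal/mol in free energy; the correction is +12.0 kcal/mol. The entropy term alone comes to +11.3 kcal/mol: at the saddle point two molecules move as one unit, and free motion has turned into vibration. Over 239 counted reactions of the class: a median of +12.7 kcal/mol, +11.4 kcal/mol to +13.9 kcal/mol for four in five; here it lies inside that range. What to try on a further reaction of the class: add 12.7 kcal/mol, allow a margin of 1.3 kcal/mol; at least four cases in five stayed inside that. Here: 30.2 kcal/mol by the sum, 29.5 kcal/mol by the calculation: 0.7 kcal/mol apart, inside the margin.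

How often such an estimate holds was counted on some computed cases of the class; for further cases it may hold less often.

With the geometries unchanged, a better level, ωB97M-V/def2-TZVP, gives this step an electronic barrier of 25.7 kcal/mol.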